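`CC(=O)[N-:5]/[N+:9](C)=[N:6]/C(F)F.Cl[C:4]#[CH:7]`

Which bonds change between the two molecules of this step, and what does each reacting atom carry at the start and at the end?

The ring of atoms in which the bonds change has five members at the saddle point, N5, N9, N6, C4 and C7, and it is read from the reaction as drawn: `CC(=O)[N-:5]/[N+:9](C)=[N:6]/C(F)F.Cl[C:4]#[CH:7]>>CC(=O)[N:5]1[N:9](C)[N:6](C(F)F)[C:4](Cl)=[CH:7]1`. As drawn, from left to right, this step is a 1,3-dipolar cycloaddition of an azimine to an alkyne.

The azimine `CC(=O)[N-:5]/[N+:9](C)=[N:6]/C(F)F` is an open chain of three nitrogen atoms. N5 stands at one end; it bears the acetyl group and the formal negative charge. N9 stands in the middle; it bears a methyl group and the formal positive charge. N6 stands at the other end and bears the difluoromethyl group. N5-N9 is drawn as a single bond, N6-N9 as a double bond. The alkyne `[CH:7]#[C:4]Cl` is chloroethyne, two carbon atoms joined by a triple bond: C4 bears the chlorine atom and C7 the hydrogen atom.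

Two bonds form between the molecules. N6-C4 forms at the chlorine-bearing carbon, and N5-C7 forms at the hydrogen-bearing carbon. Each end of the nitrogen chain thus takes one carbon of the alkyne. N6-N9 drops to a single bond. C4-C7 is a triple bond in the alkyne and a double bond in the product. N5-N9 is drawn as a single bond in the product as well. In the new ring of the product `CC(=O)[N:5]1[CH:7]=[C:4](Cl)[N:6](C(F)F)[N:9]1C`, the two carbon atoms close the chain of three nitrogen atoms; the acetyl, methyl and difluoromethyl groups stay on N5, N9 and N6, the chlorine atom on C4 and the hydrogen atom on C7, and neither formal charge remains.

In this class two molecules meet at the saddle point; level, geometries and harmonic frequencies: B3LYP-D3(BJ)/def2-SVP, gas phase; both barriers count from the separated molecules. The energy that vibrations keep at absolute zero, the zero-point energy, differs between starting point and saddle point: that difference is added. A correction of +0.7 kcal/mol leads from 8.2 kcal/mol in electronic energy to 8.9 kcal/mol with zero-point energy. 338 reactions counted for the class: a median correction of +1.0 kcal/mol, four in five between +0.7 kcal/mol and +1.3 kcal/mol. Adding 1.0 kcal/mol to the electronic barrier of each of these reactions gave the one with zero-point energy to within 0.3 kcal/mol in at least four cases in five: the margin to keep. Here: 8.2 kcal/mol plus 1.0 kcal/mol makes 9.2 kcal/mol, against 8.9 kcal/mol computed: 0.3 kcal/mol apart, inside the margin.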